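`C[C@H:2]1[CH:4]=[C:3](c2cccc(C#N)c2)[CH2:1][C:9]1=[O:6]`

The bonds to watch are C2-C9 and C1-C9 in `C[C@H:2]1[CH:4]=[C:3](c2cccc(C#N)c2)[CH2:1][C:9]1=[O:6]>>C/[CH:2]=[CH:4]\[C:3](c1cccc(C#N)c1)=[CH2:1].[C-:9]#[O+:6]`: both break, and none forms. As drawn, from left to right, this step is a cheletropic loss of carbon monoxide from a cyclic ketone to a diene.

On the left stands a five-membered ring. C9, the ketone carbon, is bonded to C2, which carries the methyl group, and to the methylene carbon C1. C3 carries the cyanophenyl group and is joined to C4 by the ring double bond. On the right the ring is gone. C2-C4 rises to a double bond, C3-C1 rises to a double bond, and C4-C3 drops to a single bond, while C9-O6 rises to a triple bond and C9 leaves with O6 as carbon monoxide.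

A chemist planning around this step asks a plain question: how high is the barrier? That sounds like one question, yet one saddle point can be quoted as several numbers, all correct. Which kind of energy is being quoted, and from which starting point is it counted?

What follows is electronic energy at ωB97M-V/def2-TZVP on geometries from B3LYP-D3(BJ)/def2-SVP in the gas phase wherever nothing else is named, with each barrier counted from the reactant at its lowest located minimum. On that footing the calculation gives a barrier of 59.8 kcal/mol in electronic energy above the reactant at its lowest located minimum at ωB97M-V/def2-TZVP//B3LYP-D3(BJ)/def2-SVP in the gas phase.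

Now the vibrations come in, one correction at a time. With zero-point energy included, the saddle point stands at a barrier of 57.2 kcal/mol in electronic energy with zero-point energy above the reactant at its lowest located minimum at ωB97M-V/def2-TZVP//B3LYP-D3(BJ)/def2-SVP in the gas phase. Enthalpy gives a barrier of 57.6 kcal/mol in enthalpy above the reactant at its lowest located minimum at ωB97M-V/def2-TZVP//B3LYP-D3(BJ)/def2-SVP in the gas phase. Free energy gives a barrier of 57.0 kcal/mol in free energy (harmonic, 1 atm) above the reactant at its lowest located minimum at ωB97M-V/def2-TZVP//B3LYP-D3(BJ)/def2-SVP in the gas phase.

The treatment of low modes after Grimme places each vibration's entropy between that of a harmonic oscillator and that of a free rotor, closer to the rotor the softer the vibration, and it keeps zero-point energy and enthalpy harmonic. Applied here, it gives a barrier of 56.9 kcal/mol in free energy (low modes after Grimme, 1 atm) above the reactant at its lowest located minimum at ωB97M-V/def2-TZVP//B3LYP-D3(BJ)/def2-SVP in the gas phase.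

The standard state is the next choice. Moved to molar concentration, the harmonic treatment gives a barrier of 57.0 kcal/mol in free energy (harmonic, 1 M) above the reactant at its lowest located minimum at ωB97M-V/def2-TZVP//B3LYP-D3(BJ)/def2-SVP in the gas phase. The same move with the low modes after Grimme gives a barrier of 56.9 kcal/mol in free energy (low modes after Grimme, 1 M) above the reactant at its lowest located minimum at ωB97M-V/def2-TZVP//B3LYP-D3(BJ)/def2-SVP in the gas phase.

That leaves the starting point of the count. The minimum at the reactant end of the path is a starting point of its own, and counted from there the saddle point stands at a barrier of 59.9 kcal/mol in electronic energy above the minimum at the reactant end of the path at ωB97M-V/def2-TZVP//B3LYP-D3(BJ)/def2-SVP in the gas phase.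

Where does the step lead? The path closes with a reaction energy of 24.9 kcal/mol in electronic energy between the minima at the two ends of the path at ωB97M-V/def2-TZVP//B3LYP-D3(BJ)/def2-SVP in the gas phase. The same path shows a reaction energy of 29.6 kcal/mol in electronic energy between the minima at the two ends of the path at B3LYP-D3(BJ)/def2-SVP in the gas phase.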